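Bonds to make and break in `CC(C)(C)OC(=O)[CH:9]=[N+:7]=[N-:3].Cl[C:5]#[CH:8]>>CC(C)(C)OC(=O)[C@H:9]1[N:7]=[N:3][CH:8]=[C:5]1Cl`: C9-C5 and N3-C8 form, and no bond breaks outright. As drawn, from left to right, this step is a 1,3-dipolar cycloaddition of a diazo compound to an alkyne.

The diazo compound is the tert-butyl ester of diazoacetic acid. Its C9 carries one hydrogen and the ester group and is double-bonded to N7, which holds the formal plus charge; N3, at the end of the chain, holds the formal minus charge. The alkyne is chloroacetylene, with chlorine on C5, the carbon that takes C9, and hydrogen on C8, the carbon that takes N3. C9-N7 drops to a single bond. C5-C8 is a triple bond in the alkyne and a double bond in the product. The product is a five-membered ring of C9, N7, N3, C8 and C5, and it carries no formal charges. In that ring C9 is a stereocentre, bearing the ester group and its hydrogen.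

As its zero a barrier has the separated molecules; nothing was optimised in a solvent model: the gas-phase geometries are kept, and the energy in such a model is computed on them as they are; barriers are told in electronic energy, at B3LYP-D3(BJ)/def2-SVP. This step has a barrier of 16.3 kcal/mol in a conductor-like polarizable continuum model of acetonitrile and one of 14.9 kcal/mol in the SMD (solvation model based on density) continuum model of acetonitrile; the shift with the change of model is -1.4 kcal/mol. With 520 steps of this class counted, the barrier shifts by a median of -0.8 kcal/mol, in eight of ten steps by -1.3 kcal/mol to -0.2 kcal/mol; this step belongs to those counted and lies below that span. Should a further step of the class come up, take 0.8 kcal/mol off the value in the conductor-like model of acetonitrile, and the result estimates that step's barrier in the SMD model of acetonitrile, in most cases within 0.6 kcal/mol (so far does the span reach from its median); no error of a continuum model is in that margin, only the spread of the shift; with 0.6 kcal/mol of margin on 0.8 kcal/mol, eight cases of ten share the sign of the shift, while its size runs from -1.3 kcal/mol to -0.2 kcal/mol. Carried out on this step, the rule gives 16.3 kcal/mol less 0.8 kcal/mol, that is 15.5 kcal/mol, while the SMD model of acetonitrile gives 14.9 kcal/mol, a distance of 0.6 kcal/mol, inside the margin; the barrier in the conductor-like model of acetonitrile, left as it is, lies 1.4 kcal/mol from the value computed in the SMD model of acetonitrile; the margin goes by the span's longer side, so a step past the end that lies nearer the median may still be inside it.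

How often such an estimate holds was counted on some computed cases of the class; for further cases it may hold less often.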